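Looking at `O=[C:7]=[C:5](Cl)Cl.O=[C:4]=[C:8](Cl)Cl>>O=[C:7]1[C:5](Cl)(Cl)[C:4](=O)[C:8]1(Cl)Cl`, which bonds have to be made and broken, and what does each molecule become?

As drawn, from left to right, this step is a [2+2] cycloaddition of two ketenes to a cyclobutane-1,3-dione.

Two bonds have to be made: C5-C4 and C7-C8. No bond breaks outright. C5-C7 drops to a single bond, and C8-C4 drops to a single bond.

Now take the molecules one at a time. On the left stand two molecules of one compound, dichloroketene, written with their labels as `O=[C:7]=[C:5](Cl)Cl` and `O=[C:4]=[C:8](Cl)Cl`. In the one, C7 is the central carbon and C5 the end carbon. In the other, C4 is the central carbon and C8 the end carbon. Each central carbon has two double bonds in its ketene, one of them to its oxygen atom. Each end carbon bears two chlorine atoms.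

On the right stands a single molecule, `O=[C:7]1[C:5](Cl)(Cl)[C:4](=O)[C:8]1(Cl)Cl`. It has a four-membered ring, and all four ring atoms are carbon. Each new bond joins the central carbon of one ketene to the end carbon of the other: C5-C4 links an end to a centre, and C7-C8 links a centre to an end. C7 and C4 are now carbonyl carbons, each with one double bond and two single ring bonds. C5 and C8 each had three bonded neighbours in the ketene and have four in the ring.

Throughout this class two molecules become one; for both reaction energies the reactant side's energy is taken off the product side's: a difference between the separate, relaxed molecules of the two sides; energies, geometries and harmonic frequencies alike come from B3LYP-D3(BJ)/def2-SVP, gas phase; free energies are for ideal gases at 298.15 K, each species at 1 atm.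

This step has an electronic reaction energy of -40.0 kcal/mol; in free energy it stands at -24.6 kcal/mol: a correction of +15.4 kcal/mol.

The entropy term alone comes to +13.8 kcal/mol: the product is one molecule where two moved and turned freely, and that motion is now vibration; beside the entropy term stands +1.6 kcal/mol of zero-point energy and thermal enthalpy.

Class aside, over 22,021 computed steps in which two molecules become one, none larger than 28 non-hydrogen atoms, around a median of +18.1 kcal/mol, four in five of the corrections lie from +16.1 kcal/mol to +19.7 kcal/mol; for a similar step of a class not counted here: add 18.1 kcal/mol to its electronic reaction energy; margin 2.0 kcal/mol. The margin is too narrow for some kinds of joining, though, whose correction is only about 15 kcal/mol.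

Narrowed to this class (52 counted steps) the median correction is +16.6 kcal/mol and four in five fall between +15.8 kcal/mol and +17.3 kcal/mol; this step's own correction lies under that range.

The class's rule gives a further step's reaction energy in free energy as its electronic reaction energy plus 16.6 kcal/mol, give or take 0.8 kcal/mol, that range's farthest reach from its median; what the margin covers is the correction's spread, not the error of a reaction energy.

On this step, by the count of molecules alone, -40.0 kcal/mol plus 18.1 kcal/mol gives -21.9 kcal/mol, 2.7 kcal/mol from the computed -24.6 kcal/mol: outside the count's margin of 2.0 kcal/mol.

The class's rule, worked likewise: -40.0 kcal/mol plus 16.6 kcal/mol gives -23.4 kcal/mol, 1.2 kcal/mol from the computed -24.6 kcal/mol, outside the class's margin of 0.8 kcal/mol; on this step the class's rule is the closer of the two.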